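Notes for later: one sulfur step, read slowly from the drawing. Reaction as drawn: `COC[C:6](=[CH2:2])[CH2:7][S@+:3](C)[CH2-:5]>>COC[C:6]([CH2:2][CH2:5][S:3]C)=[CH2:7]`.

S3 carries the positive charge and holds three carbons: a methyl group, the negatively charged methylene C5, and the methylene C7. C7 is joined to C6. C6 carries the methoxymethyl group and is double-bonded to the terminal methylene C2. Neither end of the allyl unit bears that group. Across the arrow, C2-C5 forms and C7-S3 breaks. C6-C7 rises to a double bond, and C2-C6 drops to a single bond. The sulfur ends up neutral, still bonded to C5 and to its methyl group. At the transition state the reacting atoms form a ring of five atoms.

The step drawn here, read from left to right, is a [2,3]-sigmatropic rearrangement of an allylic sulfonium or ammonium ylide.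

From the structures one would expect the ylide to be a high-energy, charge-separated species. One would also expect the reacting atoms to be held close together already, with small costs for bringing them into the ring. The forecaster judged that the methoxymethyl group would neither raise nor lower the barrier much. All this should make for an easy climb. The forecaster reasoned that neutralising the charges and forming a carbon-carbon bond should make the step strongly downhill. The alkene would merely move from one disubstituted position to another.

Now the numbers, with the convention fixed first: barriers are counted from the reactant at its lowest located minimum; unless something else is named they are given in electronic energy, in the gas phase, at ωB97M-V/def2-TZVP//B3LYP-D3(BJ)/def2-SVP. For this saddle point the calculation finds a barrier of 5.3 kcal/mol in electronic energy above the reactant at its lowest located minimum at ωB97M-V/def2-TZVP//B3LYP-D3(BJ)/def2-SVP in the gas phase. The blind forecast of 11.0 kcal/mol for the barrier in electronic energy above the reactant at its lowest located minimum at ωB97M-V/def2-TZVP//B3LYP-D3(BJ)/def2-SVP in the gas phase was 5.7 kcal/mol too high.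

The count can also start elsewhere, which gives a barrier of 7.6 kcal/mol in electronic energy above the minimum at the reactant end of the path at ωB97M-V/def2-TZVP//B3LYP-D3(BJ)/def2-SVP in the gas phase.

Next question: what happens to the number when the method changes and the geometries stay put? The barrier in electronic energy above the reactant at its lowest located minimum in the gas phase, always with the saddle point and the minima on both sides as optimised at B3LYP-D3(BJ)/def2-SVP, comes to 3.1 kcal/mol at B3LYP-D3(BJ)/def2-SVP, 3.6 kcal/mol at M06-2X/6-311+G(d,p), 4.1 kcal/mol at PBE0-D3(BJ)/def2-TZVP and 5.3 kcal/mol at ωB97M-V/def2-TZVP. One shift to keep on record: in electronic energy in the gas phase, the change from B3LYP-D3(BJ)/def2-SVP to M06-2X/6-311+G(d,p)//B3LYP-D3(BJ)/def2-SVP moves the barrier, counted from the reactant at its lowest located minimum, by 0.5 kcal/mol, which counts as about the same.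

Solvent comes last, one model at a time. Going from the gas phase to a conductor-like polarizable continuum model of acetonitrile at B3LYP-D3(BJ)/def2-SVP, in electronic energy, moves the barrier, counted from the reactant at its lowest located minimum, by 0.5 kcal/mol, which counts as about the same. With the second model, going from the gas phase to the SMD (solvation model based on density) continuum model of acetonitrile at B3LYP-D3(BJ)/def2-SVP, in electronic energy, moves the barrier, counted from the reactant at its lowest located minimum, by 0.4 kcal/mol, which counts as about the same. Then the other solvent: going from the gas phase to a conductor-like polarizable continuum model of toluene at B3LYP-D3(BJ)/def2-SVP, in electronic energy, moves the barrier, counted from the reactant at its lowest located minimum, by 0.3 kcal/mol, which counts as about the same. Its second model completes the set: going from the gas phase to the SMD (solvation model based on density) continuum model of toluene at B3LYP-D3(BJ)/def2-SVP, in electronic energy, moves the barrier, counted from the reactant at its lowest located minimum, by 0.5 kcal/mol, which counts as about the same.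

Last, where the step leads. The path ends with a reaction energy of -52.0 kcal/mol in electronic energy between the minima at the two ends of the path at ωB97M-V/def2-TZVP//B3LYP-D3(BJ)/def2-SVP in the gas phase. The geometry's own method gives a reaction energy of -55.0 kcal/mol in electronic energy between the minima at the two ends of the path at B3LYP-D3(BJ)/def2-SVP in the gas phase. The step also has a reaction energy of -55.4 kcal/mol in electronic energy between the separate, relaxed molecules of the two sides at ωB97M-V/def2-TZVP//B3LYP-D3(BJ)/def2-SVP in the gas phase. The blind forecast of -45.0 kcal/mol for the reaction energy in electronic energy between the separate, relaxed molecules of the two sides at ωB97M-V/def2-TZVP//B3LYP-D3(BJ)/def2-SVP in the gas phase was 10.4 kcal/mol too high.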